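`[H]/N=[CH:8]\[CH2:6][C:1](C)(N)[N:2]=C`

Bonds C8-N2, C6-C8 and C1-N2 are the ones to be made and broken in `[H]/N=[CH:8]\[CH2:6][C:1](C)(N)[N:2]=C>>C[C:1](N)=[CH2:6].[H]/N=[CH:8]\[N:2]=C`. What changes in this step is this: a carbon-nitrogen bond forms, a carbon-carbon bond breaks, a carbon-nitrogen bond breaks and a carbon-carbon single bond becomes a double bond; the class of this step holds steps that start from one molecule, taken from two public data sets and computed anew, that share one pattern of such changes with it. The sorting looks at the changing bonds and at which of them share an atom, at nothing beyond in the molecule; the members hold up to 10 non-hydrogen atoms. The reactant is a single open chain. C1 is a quaternary carbon: it bears a methyl group, an amino group, the methylene carbon C6 and the nitrogen N2. N2 is an imine nitrogen, double-bonded to a terminal methylene carbon. C6 links C1 to C8, and C8 is the carbon of a second imine, carrying one hydrogen and double-bonded to a nitrogen that bears a hydrogen. The chain runs N2, C1, C6, C8, and in the reactant N2 and C8 share no bond. At the saddle point the reacting atoms C1, C6, C8 and N2 form a ring of four atoms. C6-C8 and C1-N2 break, C8-N2 forms and C1-C6 rises to a double bond, which leaves two molecules. One is the enamine `[CH2:6]=[C:1](C)N`, with C6 now a terminal methylene carbon on C1. The other is `[H]/N=[CH:8]\[N:2]=C`, where the new bond joins C8 and N2 in a chain of four heavy atoms holding two carbon-nitrogen double bonds. Electronic energies in the gas phase, barriers from the minimum at the reactant end of the path; both levels on geometries from B3LYP-D3(BJ)/def2-SVP. The barrier of this step: 56.3 kcal/mol at B3LYP-D3(BJ)/def2-SVP; 61.4 kcal/mol at ωB97M-V/def2-TZVP; the move, +5.1 kcal/mol. That move has a median of +3.8 kcal/mol in its class (419 steps computed alike) and runs from +0.7 kcal/mol to +7.7 kcal/mol in eight of ten: this step lies inside that span. A median move of +3.8 kcal/mol is less than the scatter around it: the allowance counts for more than the median; for a next step of this class computed alike, add the class's median to its barrier at B3LYP-D3(BJ)/def2-SVP and allow 3.9 kcal/mol either way for the barrier at ωB97M-V/def2-TZVP: of the steps counted, eight of ten or more bear that out. Left as it stands, this step's 56.3 kcal/mol at B3LYP-D3(BJ)/def2-SVP lies 5.1 kcal/mol from its barrier at ωB97M-V/def2-TZVP; adding the median gives 60.1 kcal/mol and leaves 1.3 kcal/mol: within the allowance. This step belongs to the 419 steps counted.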